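Which bonds have to change in `C[C@H:2]([N+](=O)[O-])/[CH:1]=[CH:6]\[CH:5]=[CH2:3]>>C/[C:2]([N+](=O)[O-])=[CH:1]\[CH:6]=[CH:5]/[CH3:3]`?

The bond to be made is H2-C3, and the bond to be broken is H2-C2. As drawn, from left to right, this step is a [1,5]-sigmatropic hydrogen shift.

Take the reactant from its saturated end. It is an open chain of six carbons, and C2 is its one saturated carbon in the reacting stretch. C2 carries four different partners: H2, a methyl group, a nitro group bound through its nitrogen, and C1, which makes it a stereocentre as drawn. From C2 the chain runs through C1, C6 and C5 to C3, five carbons in all. C1 and C6 share a double bond, drawn cis, with C2 and C5 on the same side. C6-C5 is a single bond, and C5 and C3 share the second double bond, with C3 a methylene end.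

H2 starts on C2 and ends on C3, and the bonds between those two atoms change with it. C2-C1 rises to a double bond, and C1-C6 drops to a single bond. C6-C5 rises to a double bond, and C5-C3 drops to a single bond. The formal charges stay within the nitro group, plus on nitrogen and minus on one oxygen, on both sides of the arrow.

The new double bonds in the product are C2-C1 and C6-C5. C2 now bears the methyl group, the nitro group and no hydrogen, so its stereocentre is gone, and C3 is now a methyl group that holds the former H2.

The geometries come from B3LYP-D3(BJ)/def2-SVP; the barriers, electronic energies in the gas phase, count from the reactant at its lowest located minimum. +2.0 kcal/mol: by so much this step's barrier moves from B3LYP-D3(BJ)/def2-SVP, 33.3 kcal/mol, to B3LYP-D3(BJ)/def2-TZVP, 35.3 kcal/mol. Over 502 steps of the class, computed alike, that change has a median of +1.4 kcal/mol; its middle eight tenths run from +0.7 kcal/mol to +1.9 kcal/mol: this step lies over the upper end of that span. Add the class's median to a barrier at B3LYP-D3(BJ)/def2-SVP: in eight of ten or more of these steps the sum lay within 0.7 kcal/mol of the barrier at B3LYP-D3(BJ)/def2-TZVP; on a next step of the class allow for as much. For this step too the sum came within the allowance: 34.7 kcal/mol, 0.6 kcal/mol from its barrier at B3LYP-D3(BJ)/def2-TZVP.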